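Let us put the step on the board: `CC(=O)c1cc[c:3]([O:9][C:4](C)=[S:5])cc1>>CC(=O)c1cc[c:3]([S:5][C:4](C)=[O:9])cc1`. On the left, C3 is a ring carbon, and the ring carries an acetyl group at the position para to C3. C3 is bonded to O9, and O9 is bonded to C4. C4 bears a methyl group and a double bond to S5. On the right, the same ring sits on S5, and C4 bears the methyl group and a double bond to O9. O9 and S5 are both bonded to C4, so the ring travels between two atoms on one carbon. C3-S5 forms and C3-O9 breaks. O9-C4 rises to a double bond, and C4-S5 drops to a single bond. As drawn, from left to right, this step is a 1,3 shift of an aryl group from oxygen to sulfur in O-aryl thiono compounds.

What do we mean when we say "the barrier" of this step? How high is the climb to the saddle point? From which minimum do we count it? How far does the number move when we change the level, and how far when we surround the molecule with a continuum?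

To fix our terms, what follows is electronic energy at ωB97M-V/def2-TZVP on geometries from B3LYP-D3(BJ)/def2-SVP in the gas phase, with each barrier counted from the reactant at its lowest located minimum, wherever nothing else is named. For this saddle point the calculation gives a 41.7 kcal/mol barrier in electronic energy above the reactant at its lowest located minimum at ωB97M-V/def2-TZVP//B3LYP-D3(BJ)/def2-SVP in the gas phase.

Now the starting point of the count. One molecule rearranges here, and the count begins on that molecule. A second zero gives a 41.7 kcal/mol barrier in electronic energy above the minimum at the reactant end of the path at ωB97M-V/def2-TZVP//B3LYP-D3(BJ)/def2-SVP in the gas phase.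

Next we keep the geometries and change the level. With the saddle point and the minima on both sides kept as optimised at B3LYP-D3(BJ)/def2-SVP, the barrier in electronic energy above the reactant at its lowest located minimum in the gas phase comes to 39.9 kcal/mol at B3LYP-D3(BJ)/def2-SVP, 39.5 kcal/mol at B3LYP-D3(BJ)/6-31G(d), 44.3 kcal/mol at M06-2X/def2-TZVP, 41.9 kcal/mol at ωB97X-D/def2-TZVP and 41.7 kcal/mol at ωB97M-V/def2-TZVP. How does each of these compare with the level of the geometry itself? We begin with the one that keeps the functional: from B3LYP-D3(BJ)/def2-SVP to B3LYP-D3(BJ)/6-31G(d)//B3LYP-D3(BJ)/def2-SVP the barrier, counted from the reactant at its lowest located minimum, moves by 0.4 kcal/mol: the two values count as about the same; both barriers are in electronic energy in the gas phase. Then we take the other functionals one at a time: from B3LYP-D3(BJ)/def2-SVP to M06-2X/def2-TZVP//B3LYP-D3(BJ)/def2-SVP the barrier, counted from the reactant at its lowest located minimum, rises by 4.4 kcal/mol; both barriers are in electronic energy in the gas phase. The remaining one comes next: from B3LYP-D3(BJ)/def2-SVP to ωB97X-D/def2-TZVP//B3LYP-D3(BJ)/def2-SVP the barrier, counted from the reactant at its lowest located minimum, rises by 2.0 kcal/mol; both barriers are in electronic energy in the gas phase.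

Last, the surroundings. The calculation tries two continuum models in each of two solvents. We start with one model in the first solvent: going from the gas phase to a conductor-like polarizable continuum model of toluene at B3LYP-D3(BJ)/def2-SVP, in electronic energy, moves the barrier, counted from the reactant at its lowest located minimum, by 0.3 kcal/mol: the two values count as about the same. The second model comes beside it: going from the gas phase to the SMD (solvation model based on density) continuum model of toluene at B3LYP-D3(BJ)/def2-SVP, in electronic energy, moves the barrier, counted from the reactant at its lowest located minimum, by 0.1 kcal/mol: the two values count as about the same. Now the other solvent, with the same pair of models: going from the gas phase to a conductor-like polarizable continuum model of acetonitrile at B3LYP-D3(BJ)/def2-SVP, in electronic energy, moves the barrier, counted from the reactant at its lowest located minimum, by 0.5 kcal/mol: the two values count as about the same. And with the second model, going from the gas phase to the SMD (solvation model based on density) continuum model of acetonitrile at B3LYP-D3(BJ)/def2-SVP, in electronic energy, moves the barrier, counted from the reactant at its lowest located minimum, by 0.4 kcal/mol: the two values count as about the same.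

Where does the step lead?

The step has a reaction energy of -10.8 kcal/mol in electronic energy between the minima at the two ends of the path at B3LYP-D3(BJ)/def2-SVP in the gas phase. It ends with a reaction energy of -11.6 kcal/mol in electronic energy between the minima at the two ends of the path at ωB97M-V/def2-TZVP//B3LYP-D3(BJ)/def2-SVP in the gas phase.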